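`CCC/[C:4](=[N:2]\C)[O:5][c:1]1ccccc1>>CCC[C:4]([N:2](C)[c:1]1ccccc1)=[O:5]`

`COC(OC)/[C:4](=[N:2]\C)[O:5][c:1]1ccccc1>>COC(OC)[C:4]([N:2](C)[c:1]1ccccc1)=[O:5]`

Taken from left to right as drawn, the one reaction is a Chapman rearrangement and so is the other.

Note to self: what stays the same in both reactions is the reacting core. On the left-hand side of the propyl member and of the dimethoxymethyl member alike, C4 carries O5 by a single bond and N2 by a double bond, O5 carries the phenyl ring through its ring carbon C1, and N2 carries a methyl group. Each side of each reaction is one molecule, and the two sides hold the same atoms. On the right-hand side the phenyl ring sits on N2. C1-N2 is the new bond there, and C1-O5 is gone. The drawing changes between the other atoms as well: O5-C4 rises to a double bond, and C4-N2 drops to a single bond. N2 ends up with three single bonds, to C4, to the methyl group and to C1, and O5 is a carbonyl oxygen bonded to C4 alone.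

The one change between the members is the group on C4. In the propyl member it is a straight chain of three carbons, joined through its end carbon. In the dimethoxymethyl member it is a single carbon bearing a hydrogen and two methoxy groups, joined through that carbon. On both sides of each reaction this group is bonded to C4, directly on an atom whose bonds change and next to N2 and O5.

For both members the reaction energy is taken between the reactant and the product, each at its lowest located minimum, right-hand side less left-hand side; the reaction energies compared come from the single level B3LYP-D3(BJ)/def2-SVP, for the gas phase; lower means further towards the negative; at 1.0 kcal/mol or less apart, two reaction energies are too close to call; the structures of reactants and products were optimised once, at B3LYP-D3(BJ)/def2-SVP, and their harmonic frequencies come from that level too; each free energy is that of ideal gases at 1 atm and 298.15 K.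

In electronic energy the propyl member shows a reaction energy of -21.9 kcal/mol, the dimethoxymethyl member one of -21.5 kcal/mol; with a difference of 0.4 kcal/mol no lower member is named.

For the reaction energy in free energy the calculation returns -21.5 kcal/mol for the propyl member and -19.8 kcal/mol for the dimethoxymethyl member; the two differ by 1.7 kcal/mol, with the propyl member the lower.

On paper, the dimethoxymethyl member's reaction forwards and the propyl member's backwards add up to an exchange, whose energy is the dimethoxymethyl member's reaction energy less the propyl member's.

As the kind of energy changes, the propyl member's reaction energy shifts by +0.4 kcal/mol, the dimethoxymethyl member's by +1.7 kcal/mol; the difference reads +0.4 kcal/mol in electronic energy and +1.7 kcal/mol in free energy and so changes by 1.3 kcal/mol.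

Within the class (178 counted pairs from 132 reactions), signs aside, the median is 1.0 kcal/mol for a reaction energy's shift and 0.5 kcal/mol for a difference's change, and 0.9 kcal/mol bounds the change in eight pairs out of ten; a lower member can be named in electronic energy in 67 pairs: in free energy the same member is lower in 55, the other in none, and the call is too close in 12; this pair was itself counted.

For a pair of the class that was not counted, the difference in electronic energy serves as the estimate in free energy, to within 0.9 kcal/mol eight times out of ten; the lower member stays the lower in 55 of 67 pairs that can be ranked; the 0.5 kcal/mol of a difference compares with 1.0 kcal/mol for a reaction energy on its own: at least double; the 0.9 kcal/mol reflects how the differences scatter, not how accurate the harmonic treatment is.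

This pair's own difference changes by 1.3 kcal/mol between the two settings, outside the rule's 0.9 kcal/mol; in electronic energy no lower member can be named, while in free energy the propyl member lies lower.

How often such an estimate holds was counted on some computed cases of the class; for further cases it may hold less often.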